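At the reactant end of the path two separate molecules lie side by side and no bond between them exists yet. One is the azide `N#CCN=[N+]=[N-]`, written with labels as `N#CC[N:3]=[N+:1]=[N-:8]`. Its three nitrogen atoms form a chain: N3 carries the cyanomethyl group, N1 is the central atom with the formal positive charge, and N8 is the terminal atom with the formal negative charge. The other is the alkene `C/C=C/C#N`, with labels `C/[CH:9]=[CH:7]/C#N`. In it C9 bears the methyl group and C7 bears the cyano group, and the two substituents stand trans across the double bond.

The product `C[C@@H:9]1[N:3](CC#N)[N:1]=[N:8][C@H:7]1C#N` is a ring of five atoms in which all of these labelled atoms take part. Two bonds form: N3-C9 is a new bond at the substituted end of the azide, and N8-C7 is a new bond at its terminal end. As drawn, C9-C7 drops to a single bond and N3-N1 drops to a single bond, while the formal charges on N1 and N8 vanish. At the transition state the reacting atoms form a ring of five atoms.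

The drawings leave several questions open. How high is the barrier? Where on the path does the transition state lie? Does the path pass through one stage or through several? How far along is each of the two new bonds at the transition state?

Two conventions are needed to follow the path. For the bonds, by bond order is meant the Wiberg bond order in the IAO basis, by charge the IAO charge. For the energies, what follows is electronic energy at B3LYP-D3(BJ)/def2-SVP in the gas phase wherever nothing else is named, with each barrier counted from the complex of the two partners.

The place to look at the start of the stretch is the pair of gaps between azide and alkene, from N3 to C9 and from N8 to C7. In the calculation, 3% into the stretch of the path in which the bonds change, the electronic energy at B3LYP-D3(BJ)/def2-SVP in the gas phase stands at 9.5 kcal/mol above the complex of the two partners; N3-C9 is 2.49 Å long (bond order 0.07), N8-C7 is 2.67 Å long (0.04).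

Next comes the top of the profile. The computed path has a 19.1 kcal/mol barrier in electronic energy above the complex of the two partners at B3LYP-D3(BJ)/def2-SVP in the gas phase. A single-point energy on the same geometry yields a 23.7 kcal/mol barrier in electronic energy above the complex of the two partners at ωB97M-V/def2-TZVP//B3LYP-D3(BJ)/def2-SVP in the gas phase. As for its location, the transition state lies at 45% of the stretch of the path in which the bonds change. Judged by how far the bond changes have come, the transition state is early. On the two new bonds, at the transition state, N3-C9 and N8-C7 are about equally far along. On the number of stages, the path has a single stage.

Beyond the top, what remains to look at is the closing ring, again through the same two contacts and the energy that goes with them. Close to the product end, 96% into the stretch of the path in which the bonds change, the electronic energy at B3LYP-D3(BJ)/def2-SVP in the gas phase stands at 9.0 kcal/mol below the complex of the two partners; N3-C9 is 1.56 Å long (bond order 0.90), N8-C7 is 1.67 Å long (0.86).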